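The forecaster reasoned that a dipole of this kind adding to a plain alkene should have a low barrier as its baseline. What is there to see? The dipole is `CC(C)=[NH+][O-]`, the alkene `C=C(C)C`, and the product `CC1(C)CONC1(C)C` holds a ring of five atoms. With labels the step reads `C[C:2](C)=[NH+:4][O-:6].C[C:3](C)=[CH2:5]>>C[C:3]1(C)[CH2:5][O:6][NH:4][C:2]1(C)C`. C2-C3 forms between two carbons that each bear two methyl groups, and C5-O6 forms between the methylene carbon and the oxygen.

Which things would push the barrier up from that baseline? The forecaster argued that the methyl groups on C2 should stabilise the dipole and shield its carbon. It expected the four methyl groups to get in each other's way as C2 and C3 approach. It also thought that this orientation would run against the polarisation of the alkene, whose methylene carbon was thought to be the nucleophilic one. Attraction among the methyl groups was expected to give some of this back.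

What of the two new bonds? The forecaster expected C2-C3 to stay long at the saddle point, because in its view two carbons with four substituents each should not approach easily. It reasoned that the open contact between O6 and C5 could advance further, and that positive character would be best carried at C3. How far along should the saddle point then stand? The forecaster judged that the neighbouring quaternary carbons would make the product less stable, which should move the saddle point away from the reactant side. It concluded that one advanced bond and one long bond would average to a central position.

The energies are electronic energies at B3LYP-D3/TZVP in the gas phase, each side as the set optimised it, each molecule on its own: the energies and the saddle point come from the RGD1 data set, which assigned the saddle point to this reaction with a trained classifier and reports no path followed from it at a DFT level. Ours are the bond orders (Wiberg, IAO basis) and the IAO charges, at B3LYP-D3(BJ)/def2-SVP on the set's geometries.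

What has to be known next is the geometry. For the carbon-carbon contact the optimised saddle point shows a C2-C3 distance of 2.23 Å at the transition state. On that contact: the forecast of 2.42 Å for C2-C3 came out 0.19 Å too long. The second distance to ask for belongs to the oxygen, and here the structure has a C5-O6 distance of 2.04 Å. The forecast of 1.95 Å for C5-O6 came out 0.09 Å too short, which counts as a hit.

Lengths of different kinds of bond are awkward to set side by side, which is where bond orders help: the bond order of C2-C3 at the transition state, 0.38, and that of C5-O6, 0.42, are about the same. Counted as shares of each bond's own change, C2-C3 stands at 41% of its change in bond order at the transition state, and C5-O6 stands at 44% of its change in bond order. The comparison of the two reads plainly: C5-O6 and C2-C3 are about equally far along at the transition state. Where does the saddle point stand between the two sides? The two forming bonds have made 43% of their change in bond order on average at the transition state. As to its position, the blind forecast that the transition state would be central holds: this is a central transition state.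

How do the two sides compare in energy? The calculation finds a -16.5 kcal/mol reaction energy. For the way back it has a reverse barrier above the product that comes to 36.6 kcal/mol. How high is the climb in the forward direction? The saddle point gives a 20.1 kcal/mol barrier above the separate reactants. For this height, the blind forecast of 19.0 kcal/mol for the barrier came out 1.1 kcal/mol too low, which counts as a hit.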